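`C/[N+:2]([CH2-:3])=[CH:1]/[C:6](C)=O.CO[CH:4]=[CH2:5]`

An acetyl group, with its carbonyl carbon C6, sits on C1 and a methoxy group sits on C4 in the reaction `C/[N+:2]([CH2-:3])=[CH:1]/[C:6](C)=O.CO[CH:4]=[CH2:5]>>CO[C@H:4]1[CH2:3][N:2](C)[C@H:1]([C:6](C)=O)[CH2:5]1`. The step drawn here, read from left to right, is a 1,3-dipolar cycloaddition of an azomethine ylide to an alkene. The ylide `[CH2-:3]/[N+:2](C)=[CH:1]\[C:6](C)=O` is a chain of C1, N2 and C3: N2 carries a methyl group and the formal positive charge, and a double bond joins it to C1, which also holds one hydrogen. C3 is a methylene end with the formal negative charge. The alkene `[CH2:5]=[CH:4]OC` is methyl vinyl ether, in which C4 also holds one hydrogen and C5 is an unsubstituted methylene end. C1-C5 forms between the acetyl-bearing carbon and the methylene end of the alkene, and C3-C4 forms between the methylene end of the ylide and the methoxy-bearing carbon. C5-C4 and C1-N2 each drop to a single bond. The product `CO[C@@H:4]1[CH2:5][C@@H:1]([C:6](C)=O)[N:2](C)[CH2:3]1` has a five-membered ring of N2, C1, C5, C4 and C3, in which N2 is neutral and C1 and C4 are stereocentres. The barriers told here are electronic energies, all at B3LYP-D3(BJ)/def2-SVP; the geometries are those optimised in the gas phase, and a solvent model enters by single-point energies on them; every barrier is taken from the separated molecules. This step's barrier stands at 6.1 kcal/mol in the gas phase and at 7.8 kcal/mol in a conductor-like polarizable continuum model of toluene; the shift with the change of medium is +1.7 kcal/mol. With 112 steps of this class counted, eight of ten shifts lie from +1.0 kcal/mol to +1.9 kcal/mol, around a median of +1.3 kcal/mol; this step belongs to those counted and lies within that span. With a further step of the class in view, add 1.3 kcal/mol to its barrier in the gas phase to estimate the one in the conductor-like model of toluene; that estimate has a margin of 0.6 kcal/mol (so far does the span reach from its median); the margin takes up the spread of the shift: how near a continuum model comes to a real solvent is another matter. Worked through for this step, 6.1 kcal/mol plus 1.3 kcal/mol equals 7.4 kcal/mol; the calculation in the conductor-like model of toluene gives 7.8 kcal/mol, a distance of 0.4 kcal/mol, inside the margin; without the 1.3 kcal/mol of the rule the gap is 1.7 kcal/mol.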